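`N=[C:2]=[CH:3][CH:9]=[CH2:1].C=[CH:7]O`

The forecaster thought at once of the hydrogen that has to change hands. The forecaster reasoned that H7 hangs on a doubly bonded carbon, and it reasoned that such a bond to hydrogen is strong and poorly polarised. In the forecaster's view the hydroxyl group on C7 should help that carbon bond to C2 (probably a mistake, since an enol's hydroxyl makes the far carbon the nucleophilic one), but it thought that the group would do nothing much to loosen the hydrogen. The forecaster therefore expected a costly step, dearer than an ordinary ene reaction would be. The forecaster also judged that the product should be the more stable side. It reasoned that this would pull the transition state toward the reactants, while the strong bond to hydrogen would need a good stretch before C1 could accept the atom. The forecaster pictured the hydrogen roughly between its two carbons, and it expected the breaking bond to be the shorter of the two. Weighing these pulls, the forecaster concluded that the transition state should be called central.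

Now the structures as drawn. The two reactants are `N=[C:2]=[CH:3][CH:9]=[CH2:1]` and `C=[CH:7]O`, and the single product is `[H]/N=[C:2](/[CH:3]=[CH:9]\[CH3:1])[C:7](=C)O`. Between the reactant picture and the product picture, C1-H7 forms, C7-C2 forms and C7-H7 breaks. In the carbon chain of the first reactant, C2-C3 drops to a single bond, C3-C9 rises to a double bond and C1-C9 drops to a single bond. At the transition state the reacting atoms C7, H7, C1, C9, C3 and C2 form a ring of six atoms.

The RGD1 data set gives the saddle point and the energies: electronic energies at B3LYP-D3/TZVP in the gas phase, each side as the set optimised it, each molecule on its own. Ours, on the set's geometries, are the bond orders (Wiberg, IAO basis) and the IAO charges, at B3LYP-D3(BJ)/def2-SVP. The set assigned the saddle point to this reaction with a trained classifier, and it reports no path followed from it at a DFT level.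

The hydrogen comes up for inspection at once. On the side where it arrives, the optimised saddle point has C1-H7 measuring 1.53 Å at the transition state. The forecast of 1.43 Å for C1-H7 came out 0.10 Å too short, which counts as a hit. On the side that gives it up, the same structure shows C7-H7 measuring 1.26 Å. As to this bond, the forecast of 1.37 Å for C7-H7 came out 0.11 Å too long, which counts as a hit. The new carbon-carbon contact appears with C7-C2 measuring 1.97 Å.

Bond orders say how much of each bond is there. Around the hydrogen the analysis finds a C1-H7 bond order of 0.32 and a C7-H7 bond order of 0.57. For the two new bonds, the bond order of C7-C2 at the transition state, 0.47, is larger than that of C1-H7, 0.32. The chain between C2 and C1 carries a C2-C3 bond order of 1.28 at the transition state, a C3-C9 bond order of 1.49 and a C1-C9 bond order of 1.40. Put as shares of the whole change, C1-H7 stands at 34% of its change in bond order, C7-C2 stands at 48% of its change in bond order, and C7-H7 stands at 39% of its change in bond order. The three forming and breaking bonds have made 40% of their change in bond order on average. The six changes give a synchronicity of 0.91 at the transition state. On the look of the saddle point, the blind forecast that the transition state would be central holds: this is a central transition state.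

That leaves the energies. The balance between the two sides is a reaction energy that comes to -26.1 kcal/mol. For the way back there is a reverse barrier above the product that comes to 67.4 kcal/mol. In the forward direction the calculation gives a barrier of 41.3 kcal/mol above the separate reactants. The blind forecast of 37.0 kcal/mol for the barrier came out 4.3 kcal/mol too low.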